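The question is which bonds form and which break in the step `C[C:1](C)=[O+:5][O-:4].Fc1c(F)c(F)c(CC[SH:3])c(F)c1F>>C[C:1](C)([O:5][OH:4])[S:3]CCc1c(F)c(F)c(F)c(F)c1F`.

Two methyl groups sit on C1, the carbon of the carbonyl oxide. Next to C1 stands O5, drawn with a positive formal charge, and O5 carries the terminal O4, drawn with a negative formal charge. In the other molecule, S3 bears H3 and a chain of two methylene groups, and this chain ends at a six-membered benzene ring with a fluorine atom on each of its five remaining ring carbons.

The step drawn here, read from left to right, is an addition of the S-H bond of a single thiol molecule across a carbonyl oxide, computed in the gas phase.

The left side holds two separate molecules, the carbonyl oxide and the thiol, each neutral overall. The right side holds one molecule, and it is drawn with no formal charges. Two bonds form and one breaks. C1-S3 is a new bond, and it joins the two molecules. O4-H3 is the other new bond, at the terminal oxygen. S3-H3 breaks, which leaves S3 with two carbon neighbours, C1 and a methylene carbon of the chain. C1-O5 drops to a single bond. C1, doubly bonded on the left, carries four single bonds on the right, one of them to S3 and one to O5. O5, O4 and H3 make up a hydroperoxy group on C1, and the same carbon bears the sulfur atom.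

The two reaction energies told here are taken between the separate, relaxed molecules of the two sides, as the product side's energy less the reactant side's; the class is one in which two molecules become one; geometries, harmonic frequencies and energies are all computed at B3LYP-D3(BJ)/def2-SVP in the gas phase; each species counts as an ideal gas at 1 atm, 298.15 K; what is called the entropy term is minus the temperature times the change of entropy: plus where entropy is lost, minus where it is gained. A correction of +17.5 kcal/mol leads from this step's reaction energy of -43.1 kcal/mol in electronic energy to -25.6 kcal/mol in free energy. Two molecules end as one, so free motion has turned into vibration: the entropy term alone comes to +13.7 kcal/mol; the remaining +3.8 kcal/mol of the correction comes from zero-point energy and thermal enthalpy. Taking every class together, over 30,148 computed steps in which two molecules become one, none larger than 28 non-hydrogen atoms, +18.1 kcal/mol is the median correction, and from +16.0 kcal/mol to +19.8 kcal/mol lie four in five; so the rule by the count of molecules reads, for a step of no known class: its electronic reaction energy plus 18.1 kcal/mol, with 2.1 kcal/mol as the margin. The margin is too narrow for some kinds of joining, though, whose correction is only about 15 kcal/mol. Counting this class alone, 92 steps give a median correction of +17.8 kcal/mol, four in five between +17.0 kcal/mol and +19.1 kcal/mol; this step lies inside that range. The class's own rule puts the reaction energy in free energy of a further step of the class at its electronic reaction energy plus 17.8 kcal/mol, margin 1.3 kcal/mol (how far that range reaches from its median: at least four in five of the counted steps stay within that margin); what the margin covers is the correction's spread, not the error of a reaction energy. The rule by the count of molecules, worked on this step, gives -25.0 kcal/mol where the calculation has -25.6 kcal/mol: 0.6 kcal/mol apart, inside that rule's margin of 2.1 kcal/mol. With the class known, -43.1 kcal/mol plus 17.8 kcal/mol comes to -25.3 kcal/mol, which leaves 0.3 kcal/mol to the computed -25.6 kcal/mol, inside the class's margin of 1.3 kcal/mol; here the class's rule comes nearer.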